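`O=[N+]([O-])c1cccc(/[CH:6]=[CH:4]\[CH2:3][N:7]=[N+:1]=[N-:5])c1`

A: The azide group hangs from C3 through N7; its far end is N5, with N1 in the middle. C3 is a methylene carbon joined to C4, C4 is double-bonded to C6, and C6 carries a benzene ring with a nitro group in the meta position.

B: And the other side of the arrow?

A: Here is the whole step: `O=[N+]([O-])c1cccc(/[CH:6]=[CH:4]\[CH2:3][N:7]=[N+:1]=[N-:5])c1>>O=[N+]([O-])c1cccc([C@H:6]([N:5]=[N+:1]=[N-:7])[CH:4]=[CH2:3])c1`

B: Which bonds change?

A: N5-C6 forms and N7-C3 breaks. C3-C4 rises to a double bond, and C4-C6 drops to a single bond. So the azide group ends up on C6, beside the ring, and C3 becomes the methylene end of a vinyl group.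

A: The step drawn here, read from left to right, is a [3,3]-sigmatropic shift of an allylic azide (Winstein rearrangement).

B: Is there one barrier for this step, or several? How high is it, how far does it move with the level of theory, and what does a surrounding medium do to it?

A: One convention comes first: unless something else is named, barriers are counted from the reactant at its lowest located minimum and given in electronic energy, in the gas phase, at ωB97M-V/def2-TZVP//B3LYP-D3(BJ)/def2-SVP. For the saddle point of this shift, the calculation gives a barrier that comes to 28.3 kcal/mol in electronic energy above the reactant at its lowest located minimum at ωB97M-V/def2-TZVP//B3LYP-D3(BJ)/def2-SVP in the gas phase.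

B: And on the same structures with other methods?

A: Yes, level after level on the same structures (the saddle point and the minima on both sides, from B3LYP-D3(BJ)/def2-SVP), the barrier in electronic energy above the reactant at its lowest located minimum in the gas phase reads 26.6 kcal/mol at B3LYP-D3(BJ)/def2-SVP, 29.0 kcal/mol at M06-2X/6-311+G(d,p), 33.0 kcal/mol at ωB97X-D/def2-SVP and 28.3 kcal/mol at ωB97M-V/def2-TZVP.

B: How does each shift look against the method that produced the geometries?

A: Going from B3LYP-D3(BJ)/def2-SVP to M06-2X/6-311+G(d,p)//B3LYP-D3(BJ)/def2-SVP, in electronic energy in the gas phase, raises the barrier, counted from the reactant at its lowest located minimum, by 2.4 kcal/mol. Next, going from B3LYP-D3(BJ)/def2-SVP to ωB97X-D/def2-SVP//B3LYP-D3(BJ)/def2-SVP, in electronic energy in the gas phase, raises the barrier, counted from the reactant at its lowest located minimum, by 6.4 kcal/mol.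

B: All of that is for the isolated molecule. What happens once a continuum surrounds it?

A: Take the first solvent: the barrier, counted from the reactant at its lowest located minimum, falls by 1.3 kcal/mol on the way from the gas phase into a conductor-like polarizable continuum model of acetonitrile, at B3LYP-D3(BJ)/def2-SVP, in electronic energy. With the second model of it, the barrier, counted from the reactant at its lowest located minimum, falls by 1.5 kcal/mol on the way from the gas phase into the SMD (solvation model based on density) continuum model of acetonitrile, at B3LYP-D3(BJ)/def2-SVP, in electronic energy.

B: And the other solvent?

A: The barrier, counted from the reactant at its lowest located minimum, moves by 0.7 kcal/mol on the way from the gas phase into a conductor-like polarizable continuum model of toluene, at B3LYP-D3(BJ)/def2-SVP, in electronic energy: the two values count as about the same. With its second model, the barrier, counted from the reactant at its lowest located minimum, moves by 0.6 kcal/mol on the way from the gas phase into the SMD (solvation model based on density) continuum model of toluene, at B3LYP-D3(BJ)/def2-SVP, in electronic energy: the two values count as about the same.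

B: Where does the step lead?

A: The shift has a reaction energy of 1.9 kcal/mol in electronic energy between the minima at the two ends of the path at ωB97M-V/def2-TZVP//B3LYP-D3(BJ)/def2-SVP in the gas phase. The calculation finds a reaction energy of 3.4 kcal/mol in electronic energy between the minima at the two ends of the path at B3LYP-D3(BJ)/def2-SVP in the gas phase.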